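`C[C:8](O)=[O:1].[H]/[N:6]=[C:7](/C)N`

Both reactions use the same amidine, `[H]/[N:6]=[C:7](/C)N`, and both add it across the carbonyl group of a carboxylic acid. In each case the imine nitrogen N6 bonds to the carbonyl carbon C8, the carbonyl oxygen O1 bonds to the amidine carbon C7, and a ring of four atoms closes. C8-O1 drops to a single bond, and C7-N6 drops to a single bond as well. The methyl member runs as `C[C:8](O)=[O:1].[H]/[N:6]=[C:7](/C)N>>C[C@@:8]1(O)[O:1][C@@:7](C)(N)[NH:6]1`, with the acid `CC(=O)O`. The hydrogen member runs as `O[CH:8]=[O:1].[H]/[N:6]=[C:7](/C)N>>C[C@@:7]1(N)[O:1][C@@H:8](O)[NH:6]1`, with the acid `O=CO`.

The one change is the group on C8: a methyl group in one acid, a hydrogen atom in the other. C8 is itself a reacting atom, the carbon that receives the new bond from N6. How high is the barrier in each member? Which of the two new bonds has come further at the saddle point, and does the group on C8 move either of them? Where does the step end in energy?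

For the energies, the level is ωB97M-V/def2-TZVP//B3LYP-D3(BJ)/def2-SVP in the gas phase and the energies are given in electronic energy, unless something else is named; a barrier is counted from the complex of the two partners. The calculation gives the effect of the exchange directly: from the hydrogen member to the methyl member the barrier in electronic energy above the complex of the two partners at ωB97M-V/def2-TZVP//B3LYP-D3(BJ)/def2-SVP in the gas phase goes up by 3.2 kcal/mol, from 38.3 kcal/mol to 41.5 kcal/mol.

The transition states are then taken bond by bond. For this purpose bond orders are Wiberg bond orders in the IAO basis, at B3LYP-D3(BJ)/def2-SVP. The varied group stands on C8. The bond to ask about at the start is the one between C8 and N6. According to the calculation, N6-C8 at the transition state of the hydrogen member, 1.55 Å, and C8-N6 at the transition state of the methyl member, 1.56 Å, are about the same. The other new bond joins O1 and C7, at the opposite edge of the four-membered ring. Here the calculation finds that C7-O1 at the transition state of the hydrogen member, 2.16 Å, and O1-C7 at the transition state of the methyl member, 2.17 Å, are about the same.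

Which bond has progressed further within each member? In the calculated bond orders, C8-N6 is further along than O1-C7 at the transition state of the methyl member. Likewise, at the transition state of the hydrogen member, C7-O1 is less advanced than N6-C8. How evenly do the bonds change? The calculation shows that the synchronicity at the transition state of the hydrogen member, 0.44, and that at the transition state of the methyl member, 0.43, are about the same. How much of the bond making is done at the saddle point? On this count, the mean share of their change in bond order that the two forming bonds have made at the transition state of the hydrogen member, 51%, and that at the transition state of the methyl member, 51%, are about the same. As for the place of the saddle point along the path, the transition state is central in both members.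

What remains is the end of the step, the four-membered ring `C[C@]1(N)N[C@](C)(O)O1` or `C[C@]1(N)N[C@H](O)O1`. The calculation finds that the reaction energy in electronic energy between the minima at the two ends of the path at ωB97M-V/def2-TZVP//B3LYP-D3(BJ)/def2-SVP in the gas phase for the hydrogen member, 16.5 kcal/mol, is lower than that for the methyl member, 19.2 kcal/mol.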